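`Fc1c(F)c(F)c([C+]([CH:7]=[CH2:6])[CH:8]=[CH2:2])c(F)c1F>>Fc1c(F)c(F)c(C2=[CH:8][CH2:2][CH2:6][CH+:7]2)c(F)c1F`

`CC(C)(C)[C+]([CH:7]=[CH2:6])[CH:8]=[CH2:2]>>CC(C)(C)C1=[CH:8][CH2:2][CH2:6][CH+:7]1`

The two reactions drawn here belong to one class: read from left to right, each is a 4 pi electrocyclic ring closure of a pentadienyl cation.

Both reactions start from the same open chain of five carbon atoms, running C2, C8, an unlabelled middle carbon, C7, C6, and in both the formal positive charge is drawn on that middle carbon. C2 and C6 are methylene ends, doubly bonded to C8 and C7 respectively. In the pentafluorophenyl member the middle carbon carries a benzene ring, attached through one ring carbon, and each of the other five ring carbons bears a fluorine atom. In the tert-butyl member the middle carbon carries a quaternary carbon with three methyl groups. This substituent is the one group changed from one member to the other. It sits on the middle carbon, which is no end of the new bond: that carbon is directly bonded to C7 and to C8, and it stands two bonds from C6 and from C2. In each reaction C6-C2 forms, joining the two methylene ends, so a ring closes. In the same step C6-C7 drops to a single bond and C8-C2 drops to a single bond. As drawn, C8 ends up doubly bonded to the middle carbon, and the formal positive charge stands on C7. Each product is a cation built on a ring of five carbon atoms, and the substituent stays on that ring intact.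

Electronic energy and the gas phase apply to every barrier here; two barriers that lie 1.0 kcal/mol or less apart count as too close to call; the geometries come from B3LYP-D3(BJ)/def2-SVP for both levels; for either member a barrier is the height above the reactant at its lowest located minimum.

The pentafluorophenyl member's barrier stands at 9.6 kcal/mol and the tert-butyl member's at 8.0 kcal/mol at B3LYP/def2-SVP; between the two lies a gap of 1.6 kcal/mol, the tert-butyl member being the lower.

At B3LYP-D3(BJ)/def2-SVP the barrier is 9.4 kcal/mol for the pentafluorophenyl member and 7.8 kcal/mol for the tert-butyl member, a gap of 1.6 kcal/mol with the tert-butyl member as the lower.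

With the change of level the pentafluorophenyl member's barrier moves by -0.2 kcal/mol and the tert-butyl member's by -0.2 kcal/mol: taken as the tert-butyl member's barrier less the pentafluorophenyl member's, the gap is -1.6 kcal/mol before the change and after, the same to the tenth.

Across 45 counted pairs of 32 reactions in this class, the median size of a barrier's move is 0.2 kcal/mol, that of a gap's move 0.3 kcal/mol; 0.7 kcal/mol or less is the move of eight gaps in ten; 41 of the pairs have a gap that is called at B3LYP/def2-SVP: at B3LYP-D3(BJ)/def2-SVP the order is kept in 40 of these, turned round in none and too close to call in 1; the count takes in this pair too.

When a further pair of the class is taken up, the estimate of the gap at B3LYP-D3(BJ)/def2-SVP is the gap at B3LYP/def2-SVP, to within 0.7 kcal/mol in eight cases of ten; a barrier by itself moves by 0.2 kcal/mol in the median, no further than a gap (0.3 kcal/mol); what is counted is what the change of level does to a pair's gap, not the error of either level.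

The gap of this pair moves by 0.0 kcal/mol, which lies within the 0.7 kcal/mol that covers eight cases of ten; and the order stands: the lower barrier is the tert-butyl member's at B3LYP/def2-SVP and at B3LYP-D3(BJ)/def2-SVP.

How often such an estimate holds was counted on some computed cases of the class; for further cases it may hold less often.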